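In `c1cc2[nH]ccc2c(OC[C@H](O)C[N:1](CC2CCCC2)C(C)(C)C)c1.C[CH2:9][Br:2]>>CC(C)(C)[N@@+:1](CC1CCCC1)(C[C@@H](O)COc1cccc2[nH]ccc12)[CH2:9]C.[Br-:2]` two bonds change: N1-C9 forms and C9-Br2 breaks. The change drawn is a substitution of halide by a tertiary amine. In the substrate N1 carries three carbon groups: a tert-butyl group, a cyclopentylmethyl group and the chain with the hydroxyl group that runs on to the indole ether. In the product N1 carries four, the ethyl group being the fourth, and bears a formal positive charge; C9 and Br2 are no longer bonded, and bromine stands apart as bromide.

A sceptic asks what "the barrier" of this step refers to. The saddle point is one structure, so how many numbers can describe it? What kind of energy is meant, and what serves as the zero? Both need an answer before any figure is quoted.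

For a first figure, barriers start from the isolated molecules, in gas-phase electronic energy, unless noted. OrbMol v2 (a neural network potential) supplied the geometries and energies. For this step the calculation finds a barrier that comes to 28.8 kcal/mol above the separate molecules, in electronic energy. The barrier belongs to one starting conformer.

Is bare electronic energy the kind to quote? Free energy is the next kind on hand, and its soft vibrations need a treatment. Low modes after Grimme means that each vibration's entropy lies between that of a harmonic oscillator and that of a free rotor, the softer the vibration, the closer to the rotor, while zero-point energy and enthalpy stay harmonic. In free energy (low modes treated after Grimme, 298 K, 1 atm), the barrier counted from the isolated molecules lies 16.5 kcal/mol above its value in electronic energy. That places the saddle point at a barrier that comes to 45.3 kcal/mol above the separated molecules, in free energy.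

And the zero? Two reacting molecules can be counted apart from each other or as the pair they form. The electronic barrier is 10.2 kcal/mol higher from the complex of the two partners than from the separate molecules. Two figures belong to that pair. One is a barrier that comes to 39.0 kcal/mol above the complex of the two partners, in electronic energy. The other is a barrier that comes to 40.7 kcal/mol above the complex of both partners, in free energy. The potential was trained to match ωB97M-V/def2-TZVPD.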